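`C1[C@H]2[C@@H:4]([CH:12]=[CH:10]1)[C@H:5]2[CH3:6]>>C1[C@H]([CH:5]=[CH2:6])[CH:4]=[CH:12][CH2:10]1` is the first reaction. Bonds, straight off the drawing: C10-H6 forms, C6-H6 breaks, C5-C4 breaks. One forms and two break, and H6 is in two of the three entries. Three other bonds change order in the drawing: C6-C5 rises to a double bond, C12-C4 rises to a double bond, C10-C12 drops to a single bond. `CC(=O)N[CH2:2][C:11]#[N:3]>>CC(=O)N[CH2:2][N+:3]#[C-:11]` is the second reaction. Its list: C2-N3 forms, C2-C11 breaks. One forms, one breaks, and every atom named is carbon or nitrogen.

Now what the molecules are. The reactant of the first reaction, `C1[C@H]2[C@@H:4]([CH:12]=[CH:10]1)[C@H:5]2[CH3:6]`, is a hydrocarbon with two fused rings. A three-membered ring shares one edge with a five-membered ring, the five-membered ring holds one double bond, and a methyl group stands on the three-ring carbon outside the shared edge. C4 is one end of the shared edge; its neighbour outside the cyclopropane is C12, and C12 is double-bonded to C10. C5 is the cyclopropane carbon outside the shared edge, C6 is the methyl carbon on it, and H6 is one of the methyl hydrogens. The chain H6, C6, C5, C4, C12, C10 runs unbroken through the reactant, and joining its two ends gives the ring of six atoms that the reacting atoms form at the saddle point. H6 leaves the methyl carbon C6 and lands on C10. The cyclopropane opens at C5-C4, which breaks, while its other two edges stay. The product is `C1[C@H]([CH:5]=[CH2:6])[CH:4]=[CH:12][CH2:10]1`. The five-membered ring is still there, the three-membered ring is gone. New at the end: a vinyl group, C5 and C6, on the ring carbon that was the unlabelled end of the shared edge; a ring double bond moved over by one position, now between C4 and C12; and a methylene at C10 where an alkene carbon was. Note to self, bonds to hydrogen in the reactant: three on the methyl, one each on C5, C4, C12, C10 and the unlabelled bridgehead, two on the ring methylene, ten altogether.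

The reactant of the second reaction, `CC(=O)N[CH2:2][C:11]#[N:3]`, is an open chain. An acetyl group, methyl plus carbonyl, stands on a nitrogen that carries one hydrogen; this amide nitrogen is bonded to the methylene C2, and C2 carries the cyano group, carbon C11 triple-bonded to nitrogen N3. The cyano group turns end for end: C2-C11 breaks, C2-N3 forms, and the triple bond between C11 and N3 is drawn on both sides. The product `CC(=O)N[CH2:2][N+:3]#[C-:11]` is the isocyanide: N3 now joins C2 and bears a formal plus, C11 is terminal and bears a formal minus. The acetamide part is drawn the same on both sides. Bonds to hydrogen here: three on the acetyl methyl, one on the amide nitrogen, two on C2, six altogether.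

Alike: each is an isomerisation, the atoms at the end being those at the start, and in each a part of the skeleton is drawn unchanged. Unlike in several ways: hydrocarbon against amide nitrile; rings against a chain; three bonds formed or broken against two; order changes in neighbouring bonds against none drawn; neutral atoms throughout against formal charges in the product; stereocentres against none. Reading the two bond lists side by side, in the first reaction a hydrogen is among the atoms whose bonds form or break, in the second reaction none is; both start from one molecule and end as one.

Each barrier is counted from the minimum at the reactant end of the path; all stand at ωB97M-V/def2-TZVP on geometries from B3LYP-D3(BJ)/def2-SVP in the gas phase. Zero-point and thermal terms come from a frequency calculation at B3LYP-D3(BJ)/def2-SVP, at 298.15 K. For the first reaction, in kcal/mol: 45.5 in electronic energy, 42.1 with zero-point energy, 41.6 as an enthalpy, 42.7 as a free energy (harmonic, 1 atm), 42.7 as a free energy (low modes after Grimme, 1 M). The second reaction's barrier in kcal/mol: electronic energy 50.5; with zero-point energy 48.8; enthalpy 48.9; free energy (harmonic, 1 atm) 49.1; free energy (low modes after Grimme, 1 M) 48.8. A move of the standard state from 1 atm to 1 M changes neither free-energy barrier: one species goes in and one saddle point comes out in each reaction. What is left of the last step once the standard state is set aside, 0.0 in the first reaction and -0.3 kcal/mol in the second, is the low modes' treatment after Grimme.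

The methyl-to-ring hydrogen transfer has a family to stand in: among the 830 reactions from one molecule, where a hydrogen goes from carbon to carbon, the zero-point step has a median of -3.7 and its first and last tenth at -5.2 and -2.7 kcal/mol: the first reaction's, -3.4 kcal/mol, lies between these two tenths. For the cyano group's turn-round, -1.7 kcal/mol is the second reaction's zero-point step; the 5,257 reactions from one molecule with no hydrogen among the atoms whose bonds form or break have a median of -1.9, with the first tenth at -3.3 and the last at -0.8 kcal/mol: it lies between the two tenths. Ring-opening shift and nitrile-to-isocyanide switch next to each other: zero-point energy shifts the first reaction's barrier by -3.4 and the second reaction's by -1.7 kcal/mol; 1.7 kcal/mol lies between the two steps, and the lower one is the first reaction's. Keeping an eye on C6-H6, the bond to hydrogen that breaks, above 2,500 cm-1 the first reaction has ten modes in the reactant and nine at the saddle point, the second six and six; in both the first count equals the number of bonds to hydrogen atoms. Split by where the bonds to hydrogen show up, the modes above 2,500 cm-1 move the first reaction's barrier by -4.1 and the second's by +0.4 kcal/mol: the first reaction's part is the lower by 4.5 kcal/mol; all other modes together move the first's by +0.7 and the second's by -2.1 kcal/mol. For a hydrogen shift placed beside a cyano-group turn-round, the zero-point step is the lower where a hydrogen is among the atoms whose bonds form or break, as in 79 of 100 pairs of this kind. The modes above 2,500 cm-1 are the stretches of the bonds to hydrogen; in the first reaction the one such bond that breaks has no stretch of that kind at the saddle point: it has become the motion over the barrier, which carries no zero-point energy: so the first reaction's barrier with zero-point energy falls. Back to the ring-opening hydrogen shift and the cyano-to-isocyano switch side by side: the second reaction's barrier is the higher in both: by 5.0 kcal/mol in electronic energy and by 6.1 kcal/mol in free energy (low modes after Grimme, 1 M), a gap wider by 1.1 kcal/mol.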